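`C/C=[C:1]1/[CH:4]=N[CH:7]=[CH:2]1`

A: The bonds that change lie in a ring of four carbon atoms: C1, C2, C7 and C4. The reactant is `C/C=[C:1]1/[CH:4]=N[CH:7]=[CH:2]1`, a five-membered ring with one nitrogen, and C1 carries the ethylidene group outside the ring.
B: And the product?
A: `CC=[C:1]=[CH:2][CH:7]1N=[CH:4]1`. C4-C1 breaks, which opens the five-membered ring. C7-C4 forms. In the reactant and in the product alike, the nitrogen is bonded to both C7 and C4, so the new bond closes a three-membered ring.
B: In both structures C4 has the nitrogen as a neighbour, and its carbon neighbour differs. What of the other two sides of the four-membered ring?
A: C2-C1 rises to a double bond. In the product C1 holds two double bonds, one to C2 and one to the ethylidene carbon. C7-C2 drops to a single bond, and it is the link between the small ring and the chain.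
B: Then the questions are these. How long are the forming and the breaking bond at the saddle point? How far has each come? Which side does the saddle point look like?
A: On the lengths, C4-C1 at the transition state, 2.07 Å, is longer than C7-C4, 1.72 Å.
B: Before any bond order, what kind is meant?
A: For this text, the bond orders are of Wiberg's kind, in the IAO basis and the charges are IAO charges, at B3LYP-D3(BJ)/def2-SVP on the data set's geometries. On how far each has come: C7-C4 has made 61% of its change in bond order at the transition state, and C4-C1 has made 62% of its change in bond order.
B: And the two bonds that only change order?
A: The calculation gives C2-C1 with a bond order of 1.56 and C7-C2 with a bond order of 1.28.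
B: Does charge build up on the carbon that changes partner?
A: The calculation gives a charge of 0.04 e on C4 and a charge of -0.03 e on C1.
B: Which side, then?
A: By the calculation, this is a late transition state.
B: Next the energies. What is the convention?
A: Throughout, the level is B3LYP-D3/TZVP in the gas phase and the energies are given in electronic energy, unless something else is named; a barrier is counted from the reactant as the data set optimised it on its own. The energies are the RGD1 data set's own, at B3LYP-D3/TZVP; the set assigned the saddle point to this reaction with a trained classifier and reports no path followed from it at a DFT level; bond orders and charges are ours, at B3LYP-D3(BJ)/def2-SVP on the data set's geometries.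
B: How high is the climb?
A: The calculation gives a barrier of 100.3 kcal/mol in electronic energy at B3LYP-D3/TZVP in the gas phase (above the reactant as the data set optimised it on its own).
B: How do the two sides compare?
A: The calculation gives a reaction energy of 54.3 kcal/mol in electronic energy at B3LYP-D3/TZVP in the gas phase (between the molecules of the two sides, each as the data set optimised it on its own).
B: And the way back, opening the three-membered ring again?
A: For that the calculation gives a reverse barrier of 46.0 kcal/mol in electronic energy at B3LYP-D3/TZVP in the gas phase (above the product as the data set optimised it on its own).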